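`C/[N+:4]([CH2-:5])=[CH:1]/[C:8](C)=O.COC[C:9]#[C:6]C`

Let us begin with what stands on the board. C1 carries a hydrogen and the acetyl group, bonded through C8, and a double bond joins C1 to N4. N4 holds a formal positive charge, a methyl group and the methylene end C5, which holds a formal negative charge. On the other molecule, C6 carries a methyl group and C9 a methoxymethyl group, with a triple bond between them.

We write the whole step out as `C/[N+:4]([CH2-:5])=[CH:1]/[C:8](C)=O.COC[C:9]#[C:6]C>>COC[C:9]1=[C:6](C)[C@H:1]([C:8](C)=O)[N:4](C)[CH2:5]1`.

The step drawn here, read from left to right, is a 1,3-dipolar cycloaddition of an azomethine ylide to an alkyne.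

Two bonds form: C1-C6 closes and C5-C9 closes, while C1-N4 goes from a double bond to a single bond and C6-C9 goes from a triple bond to the double bond drawn on the right. The product carries a five-membered ring.

What should the climb look like from these structures alone? The forecaster reasoned that conjugation with the acetyl group would lower the energy of the ylide. It reasoned that this would make the ylide less reactive and push the barrier up. The forecaster judged the alkyne to be nearly neutral electronically, with no special activation. The forecaster pictured an easy approach to the linear alkyne, with a distortion penalty limited to bending the alkyne and pyramidalising the ylide termini. As for the energy of the whole step, the forecaster reasoned that trading a triple bond for a double bond and two new carbon-carbon bonds would run downhill. It reasoned that losing the conjugation of the acetyl group would trim that release a little.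

Before we write any number, we agree on the setting, unless another is named: electronic energy, ωB97M-V/def2-TZVP//B3LYP-D3(BJ)/def2-SVP, the gas phase, with a barrier measured from the separated molecules.

For the climb to the saddle point, the calculation finds a 6.7 kcal/mol barrier above the separated molecules, in electronic energy at ωB97M-V/def2-TZVP//B3LYP-D3(BJ)/def2-SVP in the gas phase.

The blind forecast of 14.0 kcal/mol for the barrier in electronic energy above the separated molecules at ωB97M-V/def2-TZVP//B3LYP-D3(BJ)/def2-SVP in the gas phase lies 7.3 kcal/mol over the calculated value.

Now we walk through the kinds of energy, starting with a 7.9 kcal/mol barrier above the separated molecules, in electronic energy with zero-point energy at ωB97M-V/def2-TZVP//B3LYP-D3(BJ)/def2-SVP in the gas phase.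

The enthalpy of activation is the enthalpy difference between the saddle point and the starting molecules: electronic energy plus zero-point energy, thermal energy and the pressure-volume term.

For that quantity we have a 7.4 kcal/mol barrier above the separated molecules, in enthalpy at ωB97M-V/def2-TZVP//B3LYP-D3(BJ)/def2-SVP in the gas phase.

The next rung of the ladder is a 21.7 kcal/mol barrier above the separated molecules, in free energy (harmonic, 1 atm) at ωB97M-V/def2-TZVP//B3LYP-D3(BJ)/def2-SVP in the gas phase.

The treatment of the low modes brings us to a 21.9 kcal/mol barrier above the separated molecules, in free energy (low modes after Grimme, 1 atm) at ωB97M-V/def2-TZVP//B3LYP-D3(BJ)/def2-SVP in the gas phase.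

The standard state is the remaining choice, and here we write a 19.8 kcal/mol barrier above the separated molecules, in free energy (harmonic, 1 M) at ωB97M-V/def2-TZVP//B3LYP-D3(BJ)/def2-SVP in the gas phase.

With both choices made, we arrive at a 20.0 kcal/mol barrier above the separated molecules, in free energy (low modes after Grimme, 1 M) at ωB97M-V/def2-TZVP//B3LYP-D3(BJ)/def2-SVP in the gas phase.

Next we hold the structures still and change the method.

Level after level on the same structures (the saddle point and the minima on both sides, from B3LYP-D3(BJ)/def2-SVP), the barrier in electronic energy above the separated molecules in the gas phase reads 3.2 kcal/mol at B3LYP-D3(BJ)/def2-SVP, 6.4 kcal/mol at B3LYP-D3(BJ)/def2-TZVP, 4.1 kcal/mol at M06-2X/6-31G(d), 5.5 kcal/mol at ωB97X-D/def2-SVP and 6.7 kcal/mol at ωB97M-V/def2-TZVP.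

Each change can also be stated against the level of the geometry.

In electronic energy in the gas phase, the change from B3LYP-D3(BJ)/def2-SVP to B3LYP-D3(BJ)/def2-TZVP//B3LYP-D3(BJ)/def2-SVP raises the barrier, counted from the separated molecules, by 3.2 kcal/mol.

Likewise, in electronic energy in the gas phase, the change from B3LYP-D3(BJ)/def2-SVP to ωB97X-D/def2-SVP//B3LYP-D3(BJ)/def2-SVP raises the barrier, counted from the separated molecules, by 2.3 kcal/mol.

The remaining case is this one: in electronic energy in the gas phase, the change from B3LYP-D3(BJ)/def2-SVP to M06-2X/6-31G(d)//B3LYP-D3(BJ)/def2-SVP moves the barrier, counted from the separated molecules, by 0.9 kcal/mol: the two values count as about the same.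

So where does the step lead?

The path ends with a reaction energy of -62.6 kcal/mol between the minima at the two ends of the path, in electronic energy at ωB97M-V/def2-TZVP//B3LYP-D3(BJ)/def2-SVP in the gas phase.

The geometry's own level gives a reaction energy of -57.8 kcal/mol between the minima at the two ends of the path, in electronic energy at B3LYP-D3(BJ)/def2-SVP in the gas phase.

We also have a reaction energy of -71.8 kcal/mol between the separate, relaxed molecules of the two sides, in electronic energy at ωB97M-V/def2-TZVP//B3LYP-D3(BJ)/def2-SVP in the gas phase.

The blind forecast of -57.0 kcal/mol for the reaction energy in electronic energy between the separate, relaxed molecules of the two sides at ωB97M-V/def2-TZVP//B3LYP-D3(BJ)/def2-SVP in the gas phase lies 14.8 kcal/mol over the calculated value.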